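Start with the groups beside each axis, reading one drawing at a time. Molecule A is `N#C[c:1]1[c:4]([c:3]2[CH2:7][C@H]3C[C@H](C3(C)C)c2nc1N)-[c:6]1[c:2]([O:5]C)ccc[cH:8]1`. Around C6-C4 of molecule A, C2 bears a methoxy group, C8 bears a hydrogen, C1 bears a cyano group and C3 belongs to a fused ring. Molecule B is `[c:15]1(-[c:14]2[nH]c3ccc(c[c:16]3[c:13]2-[c:11]2[nH:10]c([nH]c([c:9]2C#N)=S)=S)C)ccccc1`. Next to the axis of molecule B, C16 belongs to a fused ring, C14 bears an aryl ring, N10 bears a hydrogen and C9 bears a cyano group. In each the step is a turn about the bond between two aromatic rings, by way of the flat form. The two drawings share a pattern at that bond: each has a nitrile and a ring-fusion framework beside it.

They part in the rings themselves. In molecule A, C6-C4 joins a benzene ring to a pyridine ring, both six-membered, and all the flanking atoms are carbon. In molecule B, C13-C11 joins the five-membered ring of an indole to a six-membered ring with two nitrogens and two thione groups, and one flanking atom is a nitrogen. Each ring has two edges, and a turn through the plane can pair those edges in two ways. The drawing alone leaves that pairing open, and the calculation settles it. Behind structures and energies stands a neural network potential named OrbMol v2.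

Take molecule A first. The twist of one ring against the other of molecule A moves from about 70° through 1° at the saddle point to about 70°. At the saddle point C2 of molecule A faces C3 and C8 faces C1. On the edge where C2 of molecule A faces C3, the closest contact at the transition state is O5···H7 at 2.09 Å. Here O5 is the methoxy oxygen on C2, and H7 sits on the methylene carbon bonded to C3, inside the fused carbocycle that carries the gem-dimethyl bridge. The potential stands in for ωB97M-V with def2-TZVPD.

Now molecule B, where the indole carries a phenyl ring beside the axis. At the transition state the twist of one ring against the other of molecule B comes to 0°; it is about 50° before the turn and about 50° after the turn. At the transition state C14 of molecule B faces N10 and C16 faces C9. At the saddle point, where C14 of molecule B meets N10, C15···H10 is down to 1.94 Å. In this contact H10 is the hydrogen on N10, and C15 is the phenyl carbon bonded to C14. The group joined through C14-C15 of molecule B turns as well. Each molecule has a single located saddle point here, and more may exist. With both paths laid out, the energies follow. The zero is the starting form, with gas-phase electronic energy. The computation gives a barrier of 30.4 kcal/mol for molecule A and a saddle point 11.8 kcal/mol above the start for molecule B. Each barrier comes from one starting conformer only. Start and end share one drawing in each case. The end minus the start of molecule A is 0.5 kcal/mol, too little to call one the lower, and the end minus the start of molecule B is 0.0 kcal/mol, too little to call one the lower. Molecule A has the higher barrier, 18.6 kcal/mol above that of molecule B. The drawings list what separates the pair: the ring sizes at the axis, a ring nitrogen beside the axis in one, a methoxy group in one and a phenyl ring in the other, and the whole frameworks behind them. These are different molecules, so a gap in barrier need not come from the axis alone.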